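Put this step on the board and read it from left to right: `[CH:6]#[N+:5][NH-:8].Fc1cccc(C[C:2]#[CH:4])c1>>Fc1cccc(C[c:2]2[nH:8][n:5][cH:6][cH:4]2)c1`.

What comes to mind for someone who has nothing but these structures? The forecaster thought first that the dipole on the left would be reactive, with a small frontier-orbital gap toward alkynes. As drawn, from left to right, this step is a 1,3-dipolar cycloaddition of a nitrile imine to an alkyne. Partner A is `[CH:6]#[N+:5][NH-:8]`, which bears N5, C6 and N8, and partner B is `[CH:4]#[C:2]Cc1cccc(F)c1`, which bears C2 and C4.

Now read the drawing with me. N5 carries a formal positive charge, N8 carries a formal negative charge and a hydrogen, and C6 is the carbon end of the dipole. C4 is the terminal alkyne carbon, and C2 carries the fluorobenzyl arm through a methylene. Two bonds must form, C6-C4 and N8-C2, and a five-membered ring closes.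

How high should the barrier be? The forecaster reasoned that partner B would be essentially unactivated, because a methylene would insulate the fluorobenzyl arm from the reacting carbons. It also expected some cost in distortion as the terminal hydrogen bent back. The forecaster inferred a single figure for the barrier from these points, counted from the complex of the two partners.

What about the two new bonds? The forecaster reasoned that C6 would be the better nucleophilic end and that C4 would be the most accessible site. You should then look for C6-C4 as the shorter of the two at the saddle point, and N8-C2 should stay the longer one, with the nitrogen end meeting the substituted carbon.

And the look of the transition state? The forecaster argued that the step would be strongly exothermic, and it concluded that the transition state would lie early, with both forming bonds still long.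

So what does the calculation say? It locates a saddle point with a single imaginary frequency of 413i cm-1, and the path has a single stage.

At the carbon end, the optimised structure has C6-C4 at 2.30 Å at the transition state. The forecast of 2.20 Å for C6-C4 was 0.10 Å too short, which counts as a hit.

On the nitrogen side, the same structure has N8-C2 at 2.45 Å. The forecast of 2.50 Å for N8-C2 was 0.05 Å too long, which counts as a hit.

For comparison, the ring you are heading for has C6-C4 at 1.42 Å at the product end of the path and N8-C2 at 1.36 Å.

Look next at the motion across the saddle point: C6-C4 makes up 70% of the stretching of the two forming bonds in the imaginary mode, and N8-C2 makes up 30% of the stretching of the two forming bonds in the imaginary mode.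

How far have the bonds come? Here, by bond order is meant the Wiberg bond order in the IAO basis, by charge the IAO charge, at B3LYP-D3(BJ)/def2-SVP. At the saddle point you find a C6-C4 bond order of 0.25 at the transition state and an N8-C2 bond order of 0.18. In the old skeleton you read an N5-N8 bond order of 1.50, a C6-N5 bond order of 2.13 and a C4-C2 bond order of 2.63. C6-C4 has made 18% of its change in bond order, and N8-C2 has made 14% of its change in bond order. The two forming bonds have made 16% of their change in bond order on average. The blind forecast that the transition state would be early holds: this is an early transition state.

Now for the energies: unless the sentence names something else, read every energy as electronic energy at ωB97M-V/def2-TZVP on geometries from B3LYP-D3(BJ)/def2-SVP in the gas phase and every barrier as measured from the complex of the two partners. What is at stake overall? The calculation gives a reaction energy of -107.5 kcal/mol between the minima at the two ends of the path, in electronic energy at ωB97M-V/def2-TZVP//B3LYP-D3(BJ)/def2-SVP in the gas phase.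

What does a medium do? At B3LYP-D3(BJ)/def2-SVP, in electronic energy, the SMD (solvation model based on density) continuum model of acetonitrile in place of the gas phase raises the barrier, counted from the complex of the two partners, by 1.1 kcal/mol. For the other medium, at B3LYP-D3(BJ)/def2-SVP, in electronic energy, the SMD (solvation model based on density) continuum model of toluene in place of the gas phase moves the barrier, counted from the complex of the two partners, by 0.3 kcal/mol: the two values count as about the same.

And the barrier itself? Keeping the structures of the saddle point and of the minima on both sides as B3LYP-D3(BJ)/def2-SVP gave them, the barrier in electronic energy above the complex of the two partners in the gas phase is 10.5 kcal/mol at B3LYP-D3(BJ)/def2-SVP, 9.2 kcal/mol at B3LYP-D3(BJ)/6-31G(d), 11.3 kcal/mol at B3LYP-D3(BJ)/def2-TZVP, 9.6 kcal/mol at PBE0-D3(BJ)/def2-SVP and 12.2 kcal/mol at ωB97M-V/def2-TZVP. The blind forecast of 12.0 kcal/mol for the barrier in electronic energy above the complex of the two partners at ωB97M-V/def2-TZVP//B3LYP-D3(BJ)/def2-SVP in the gas phase was 0.2 kcal/mol too low, which counts as a hit.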